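`C[S@:4](=[O:2])[CH2:9][CH2:3]c1cccc(Cl)c1>>C[S:4][OH:2].Clc1cccc([CH:3]=[CH2:9])c1`

`COc1ccccc1[CH2:3][CH2:9][S@@:4](C)=[O:2]>>COc1ccccc1[CH:3]=[CH2:9].C[S:4][OH:2]`

Read from left to right, both reactions drawn here are of one class: each is a sulfoxide syn elimination.

The one change between the two structures is the aryl group on C3: a phenyl ring with a chlorine in the 3-chlorophenyl member, and a phenyl ring with a methoxy group in the 2-methoxyphenyl member. Each molecule is a methyl sulfoxide with a two-carbon chain on sulfur. S4 bears a methyl group and O2, and it is joined to the methylene carbon C9. C9 is joined to C3, a benzylic carbon that holds the aryl group and the hydrogen H3. In both reactions O2 takes H3 from C3: the H3-O2 bond forms, the H3-C3 bond breaks, and the C9-S4 bond breaks in the same step. C3-C9 rises to a double bond, and S4-O2 drops to a single bond. The aryl group sits directly on C3, an atom that gives up a bond. The methoxy group stands further off, on the ring carbon next to the one bonded to C3, and the chlorine stands one ring carbon further round. Each reaction gives two products: methanesulfenic acid, in which S4 keeps its methyl group and O2 carries the former H3, and a styrene that keeps the aryl group of its member, with C3 and C9 as the vinyl carbons.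

The two barriers have the same kind of zero: the reactant at its lowest located minimum; no structure is optimised anew for the other kind of energy: geometries and harmonic frequencies are those of B3LYP-D3(BJ)/def2-SVP; which barrier is the lower is said only for gaps over 1.0 kcal/mol; all barriers here come from one level, B3LYP-D3(BJ)/def2-SVP, in the gas phase; the free energies are for 298.15 K, each molecule taken as an ideal gas at 1 atm.

The barriers in electronic energy are 23.5 kcal/mol for the 3-chlorophenyl member and 25.2 kcal/mol for the 2-methoxyphenyl member: the 3-chlorophenyl member has the lower barrier, by 1.7 kcal/mol.

The 3-chlorophenyl member comes to a barrier of 19.0 kcal/mol in free energy, the 2-methoxyphenyl member to one of 20.8 kcal/mol: the 3-chlorophenyl member has the lower barrier, by 1.8 kcal/mol.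

From electronic energy to free energy the 3-chlorophenyl member's barrier moves by -4.5 kcal/mol and the 2-methoxyphenyl member's by -4.4 kcal/mol; the gap, the 2-methoxyphenyl member's barrier less the 3-chlorophenyl member's, goes from +1.7 kcal/mol to +1.8 kcal/mol: a move of 0.1 kcal/mol.

For the 71 pairs counted in this class, which 85 reactions make up, a gap moves by 0.6 kcal/mol in the median where a barrier moves by 4.3 kcal/mol (sizes alone), and by 1.4 kcal/mol or less in eight pairs of ten; of the 41 pairs with a called gap in electronic energy the order is the same in free energy for 33, the other way round for none and too close to call for 8; this pair is one of those counted.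

Where a further pair of the class comes in, the gap in electronic energy stands for the gap in free energy, give or take 1.4 kcal/mol in eight cases of ten; against a gap's 0.6 kcal/mol, a barrier's own median move is 4.3 kcal/mol: twice as much or more; how true the harmonic treatment is lies outside these numbers.

Worked on this pair: a move of 0.1 kcal/mol, within the allowance of 1.4 kcal/mol; the 3-chlorophenyl member has the lower barrier in electronic energy and in free energy alike: the order holds.

How often such an estimate holds was counted on some computed cases of the class; for further cases it may hold less often.

Outside that comparison, on the same geometries, the more reliable ωB97M-V/def2-TZVP gives electronic barriers of 33.8 kcal/mol for the 3-chlorophenyl member and 36.6 kcal/mol for the 2-methoxyphenyl member.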